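A first look at the structures falls on `CC(C)C[C:1]#[C:8][C@H:6](C)[O:7][S:9]C>>CC(C)C[C:1]([S@:9](C)=[O:7])=[C:8]=[CH:6]C`. As drawn, from left to right, this step is a [2,3]-sigmatropic rearrangement of a propargylic sulfenate to an allenyl sulfoxide.

What changes in the drawing? On the left, S9 carries a methyl group and is bonded to O7. O7 is bonded to C6, C6 bears a methyl group and the alkyne carbon C8, and C8 is triple-bonded to C1, the carbon with the isobutyl group. On the right, S9 is bonded to C1, O7 is doubly bonded to S9, and C1, C8 and C6 make up an allene. So C1-S9 forms and C6-O7 breaks. C1, C8, C6, O7 and S9 make up a ring of five atoms at the transition state.

How high should the climb be? The forecaster judged the carbon-oxygen bond to be weak. It reasoned that a soft sulfur would attack the alkyne in a polar way. The forecaster expected these two points to keep the barrier under that of a typical all-carbon shift. The forecaster thought that neither the methyl group on C6 nor the isobutyl group on C1 would change the barrier much.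

How long should the two bonds be at the transition state? The forecaster expected the forming bond at sulfur to be long, since sulfur is a large atom. The breaking carbon-oxygen bond should be stretched substantially and should keep some bonding.

What should the transition state look like? The forecaster concluded that the considerable bond reorganization in the ring of five atoms would make it central with respect to both bonds.

What does the calculation locate? It arrives at a saddle point with a single imaginary frequency of 274i cm-1, and along the path the bonds change in one stage.

How long are the two bonds there? The path ends with C1-S9 measuring 1.86 Å at the product end of the path. The saddle point on the way has C1-S9 measuring 2.34 Å at the transition state. The forecast of 2.40 Å for C1-S9 is 0.06 Å longer than the calculated value and counts as a hit. The path opens with C6-O7 measuring 1.44 Å at the reactant end of the path, and the saddle point then has C6-O7 measuring 1.99 Å at the transition state. The forecast of 1.98 Å for C6-O7 is 0.01 Å shorter than the calculated value and counts as a hit.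

How high is the climb? Energies are given in electronic energy at ωB97M-V/def2-TZVP//B3LYP-D3(BJ)/def2-SVP in the gas phase and a barrier is counted from the minimum at the reactant end of the path, unless something else is named. The medium comes up for a moment here. At B3LYP-D3(BJ)/def2-SVP, in electronic energy, the SMD (solvation model based on density) continuum model of acetonitrile in place of the gas phase moves the barrier, counted from the reactant at its lowest located minimum, by 0.4 kcal/mol: the two values count as about the same. Back in the gas phase, the choice of method has its say. Level after level on the same structures (the saddle point and the minima on both sides, from B3LYP-D3(BJ)/def2-SVP), the barrier in electronic energy above the minimum at the reactant end of the path in the gas phase reads 21.8 kcal/mol at B3LYP-D3(BJ)/def2-SVP, 15.4 kcal/mol at B3LYP-D3(BJ)/def2-TZVP, 29.7 kcal/mol at M06-2X/6-31G(d), 25.4 kcal/mol at M06-2X/def2-TZVP and 23.0 kcal/mol at ωB97M-V/def2-TZVP. The blind forecast of 19.0 kcal/mol for the barrier in electronic energy above the minimum at the reactant end of the path at ωB97M-V/def2-TZVP//B3LYP-D3(BJ)/def2-SVP in the gas phase lies 4.0 kcal/mol under the calculated value.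

Where does the charge sit, and how far have the bonds come? The charges are IAO charges and the bond orders are of Wiberg's kind, in the IAO basis, at B3LYP-D3(BJ)/def2-SVP. The path opens with S9 with a charge of 0.32 e at the reactant end of the path, and the saddle point carries S9 with a charge of 0.68 e at the transition state. The oxygen atom has O7 with a charge of -0.51 e at the reactant end of the path, and then O7 with a charge of -0.69 e at the transition state. The two bonds named above show a bond order of 0.37 for C1-S9 beside a bond order of 0.39 for C6-O7. The remaining ring bonds show a bond order of 1.42 for C8-C6, a bond order of 1.14 for O7-S9 and a bond order of 2.31 for C1-C8. C1-S9 has covered 47% of the way to its product bond order, and C6-O7 has covered 58% of the way to its product bond order. The two forming and breaking bonds have made 52% of their change in bond order on average. The blind forecast that the transition state would be central holds: this is a central transition state.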